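How high is the barrier when this copper boryl alkene complex turns into an alkyl copper product? The drawing sets out the step: `[Cu:7]<-1(<-[C:2]2N(C=CN2C(C)C)C(C)C)([B:6]2[O:4]C(C(O2)(C)C)(C)C)<-[CH2:1]=[CH:5]1CNc1[nH:3]nc2nnn(c(=O)c12)-c1ccc(cc1)OCC>>[Cu:7]([C@@H:5]([CH2:1][B:6]1OC(C)(C)C(C)([O:4]1)C)CNc1c2c(=O)n(-c3ccc(OCC)cc3)nnc2n[nH:3]1)<-[C:2]1N(C(C)C)C=CN1C(C)C`. What happens here is the shift of a boryl group from copper to the end carbon of a bound alkene. In the drawing C1-B6 forms while Cu7-B6 and Cu7-C1 break. At the start Cu7 carries a diisopropyl imidazolylidene carbene. Cu7 also holds B6, the boron of a pinacol boronate ring, and the side-on alkene C1-C5, whose carbon C5 carries an aminomethyl arm ending in a fused heteroaryl group. All three points were treated as singlets. The neural network potential OrbMol v2 yielded both geometries and energies; OrbMol v2 aims to copy ωB97M-V/def2-TZVPD, and a small network taught at that level on like steps corrected energies and geometries alike. The direction of addition was set by the drawing and not chosen by the calculation, and the direction that puts Cu7 on C1 is not told here. No other reactive group of the molecule was tried.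

The forecaster had the drawing, the kind of step, the method and a note on the starting form, and no number. The forecaster reasoned that the strongly donating carbene made the boryl group electron-rich and kept the metal firmly held, while the empty orbital on B6 could accept density from the side-on alkene, so the shift looked easy. It judged that the start, already an alkene complex, put no cost for attaching the alkene into the barrier, with C1 sitting near B6. It expected the unhindered end carbon C1 to bond to boron and C5 to take copper, helped a little by the mildly electron-withdrawing nitrogen of the arm on C5. It reasoned that the pinacol frame and isopropyl wings would add only modest strain, as the carbene could swing away on the way to a nearly linear product, and that the remote heteroaryl group would matter little apart from weak contacts. It expected an early to moderately early saddle point, a ring of Cu7, B6, C1 and C5, with Cu7-B6 stretched only a little, as boron kept bridging while C1 approached. It judged the step clearly downhill, as strong boron-carbon and copper-carbon sigma bonds replaced a weak side-on hold, a copper-boron bond and the alkene pi bond, and as crowding at the metal eased.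

The measure is gas-phase electronic energy, from the starting form. The calculation returns a climb of 8.0 kcal/mol to the saddle point. A single starting conformer lies behind the barrier. The guess for the barrier, 10.0 kcal/mol, was 2.0 kcal/mol too high. The end lies 30.0 kcal/mol below the start. The guess for end minus start, -23.0 kcal/mol, ended up 7.0 kcal/mol too high. Before the step Cu7-B6 is 2.05 Å, at the saddle point 2.08 Å. For Cu7-B6 at the saddle the forecast stood at 2.17 Å, 0.09 Å too long. Cu7-C1 is 2.05 Å before the step, 1.97 Å at the transition state and 3.03 Å after the step. Cu7-C5 measures 2.04 Å at the saddle point, against 2.14 Å before the step and 1.97 Å after the step. C5-C1 is 1.38 Å before the step, 1.48 Å at the transition state and 1.55 Å after the step. Before the step Cu7-C2 is 1.99 Å, at the saddle point 1.92 Å, after the step 1.94 Å. C1-B6 is 1.56 Å after the step. The saddle-point length of C1-B6 is left out, as the method fixes it less well. H3 sits on a ring nitrogen of the heteroaryl group, and O4 belongs to the pinacol boronate ring. Before the step the distance H3···O4 is 1.9 Å, at the saddle point 2.0 Å, after the step 1.9 Å.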